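What is "the barrier" of this amine oxide step, and how high is it?

Let us begin with the drawing: `C[N+:7](C)([C@H:2](C=O)[CH:1]=[CH2:5])[O-:3]>>C[N:7](C)[O:3][CH2:5]/[CH:1]=[CH:2]\C=O`. On the left, N7 carries two methyl groups, O3 and C2, with a formal positive charge on N7 and a formal negative charge on O3. C2 bears the aldehyde group and C1, and C1 is double-bonded to the terminal carbon C5. On the right, both formal charges are gone. C5-O3 forms and C2-N7 breaks, while C1-C2 rises to a double bond and C5-C1 drops to a single bond. C2 keeps its aldehyde group, which now stands on that new double bond.

The step drawn here, read from left to right, is a [2,3]-Meisenheimer rearrangement of an allylic amine oxide.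

What could one foresee from the structures alone? The forecaster reasoned that discharging the separated charges would supply a large part of the driving force. It argued that the aldehyde group would weaken the bond to nitrogen at the saddle point. The forecaster expected that group to end up conjugated with the new double bond in the product. The forecaster thought the two methyl groups would push the reaction forward. The forecaster concluded that the barrier should lie below that of an unsubstituted allyl amine oxide. A strong carbon-oxygen bond would be gained for a weak carbon-nitrogen bond, so the reaction energy should be quite negative.

Now for the ground rules of the count. Unless something else is named, an energy here is an electronic energy at ωB97M-V/def2-TZVP on geometries from B3LYP-D3(BJ)/def2-SVP in the gas phase and a barrier is counted from the reactant at its lowest located minimum. The saddle point of this step stands at a barrier of 14.4 kcal/mol above the reactant at its lowest located minimum, in electronic energy at ωB97M-V/def2-TZVP//B3LYP-D3(BJ)/def2-SVP in the gas phase. On the height of that saddle point, the blind forecast of 17.0 kcal/mol for the barrier in electronic energy above the reactant at its lowest located minimum at ωB97M-V/def2-TZVP//B3LYP-D3(BJ)/def2-SVP in the gas phase lies 2.6 kcal/mol over the calculated value.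

The starting point is a choice, though. A second count begins where the path itself begins, and it comes to a barrier of 12.9 kcal/mol above the minimum at the reactant end of the path, in electronic energy at ωB97M-V/def2-TZVP//B3LYP-D3(BJ)/def2-SVP in the gas phase.

Now hold the geometries fixed and vary the level. On the geometries optimised at B3LYP-D3(BJ)/def2-SVP, the saddle point's and those of the minima on both sides, the barrier in electronic energy above the reactant at its lowest located minimum in the gas phase comes to 5.8 kcal/mol at B3LYP-D3(BJ)/def2-SVP, 13.7 kcal/mol at M06-2X/6-31G(d), 8.1 kcal/mol at PBE0-D3(BJ)/def2-SVP, 9.8 kcal/mol at PBE0-D3(BJ)/def2-TZVP and 14.4 kcal/mol at ωB97M-V/def2-TZVP. Three shifts spell this out, and the first belongs to a functional of its own. Set against B3LYP-D3(BJ)/def2-SVP, M06-2X/6-31G(d)//B3LYP-D3(BJ)/def2-SVP raises the barrier, counted from the reactant at its lowest located minimum, by 7.9 kcal/mol; both barriers are in electronic energy in the gas phase. The other two share one functional. Set against B3LYP-D3(BJ)/def2-SVP, PBE0-D3(BJ)/def2-SVP//B3LYP-D3(BJ)/def2-SVP raises the barrier, counted from the reactant at its lowest located minimum, by 2.3 kcal/mol; both barriers are in electronic energy in the gas phase. On the second basis set, set against B3LYP-D3(BJ)/def2-SVP, PBE0-D3(BJ)/def2-TZVP//B3LYP-D3(BJ)/def2-SVP raises the barrier, counted from the reactant at its lowest located minimum, by 4.0 kcal/mol; both barriers are in electronic energy in the gas phase.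

Where does the step lead? The step has a reaction energy that comes to -15.3 kcal/mol between the reactant and the product, each at its lowest located minimum, in electronic energy at ωB97M-V/def2-TZVP//B3LYP-D3(BJ)/def2-SVP in the gas phase. The blind forecast of -24.0 kcal/mol for the reaction energy in electronic energy between the reactant and the product, each at its lowest located minimum at ωB97M-V/def2-TZVP//B3LYP-D3(BJ)/def2-SVP in the gas phase lies 8.7 kcal/mol under the calculated value. The path has a reaction energy that comes to -16.6 kcal/mol between the minima at the two ends of the path, in electronic energy at ωB97M-V/def2-TZVP//B3LYP-D3(BJ)/def2-SVP in the gas phase. The path also has a reaction energy that comes to -20.9 kcal/mol between the minima at the two ends of the path, in electronic energy at B3LYP-D3(BJ)/def2-SVP in the gas phase.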